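`C1CC1[C@@H:7]1[CH:2]=[CH:9][CH2:5][N:3]=[N:4]1>>C1CC1/[CH:7]=[CH:2]/[CH:9]=[CH2:5].[N:4]#[N:3]`

`c1cc([C@H:7]2[CH:2]=[CH:9][CH2:5][N:3]=[N:4]2)co1>>c1cc(/[CH:7]=[CH:2]/[CH:9]=[CH2:5])co1.[N:4]#[N:3]`

Each of the two reactions drawn here, read from left to right, is a retro-Diels-Alder loss of dinitrogen from a 3,6-dihydropyridazine to a diene.

The cyclopropyl member and the 3-furyl member start from the same six-membered ring, which holds two adjacent nitrogen atoms. Going round it, one passes C7, C2, C9, C5, N3 and N4, with C2-C9 and N3-N4 drawn as double bonds. In both members two bonds break, C7-N4 and C5-N3, and no bond forms between atoms that were apart. C7-C2 rises to a double bond, C9-C5 rises to a double bond, C2-C9 drops to a single bond, and N3-N4 becomes the triple bond of dinitrogen. The one group changed is the substituent on C7. In the cyclopropyl member it is a three-membered carbon ring; in the 3-furyl member it is a five-membered ring of four carbons and one oxygen, joined to C7 through a ring carbon that has no bond to the oxygen. C7 loses its bond to N4, so the group stands directly on a reacting atom. C5, at the other breaking bond, carries two hydrogens and no group. The products are dinitrogen, from N3 and N4, and an open chain of C7, C2, C9 and C5, with the group still on C7 and C5 as a methylene end.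

The zero of both barriers is the reactant at its lowest located minimum; gaps of 1.0 kcal/mol or less are left uncalled; all barriers here are electronic energies in the gas phase; both levels are asked on one set of geometries, optimised at B3LYP-D3(BJ)/def2-SVP. At B3LYP-D3(BJ)/def2-SVP one finds a barrier of 7.7 kcal/mol for the cyclopropyl member and of 5.8 kcal/mol for the 3-furyl member; the 3-furyl member's is the lower by 1.9 kcal/mol. At B3LYP-D3(BJ)/def2-TZVP, the cyclopropyl member has a barrier of 6.2 kcal/mol and the 3-furyl member one of 4.1 kcal/mol: the 3-furyl member has the lower one, by 2.1 kcal/mol. Set against B3LYP-D3(BJ)/def2-SVP, B3LYP-D3(BJ)/def2-TZVP moves the cyclopropyl member's barrier by -1.5 kcal/mol and the 3-furyl member's by -1.7 kcal/mol; the 3-furyl member's barrier less the cyclopropyl member's makes a gap of -1.9 kcal/mol before the change and of -2.1 kcal/mol after, a move of 0.2 kcal/mol. For the 315 pairs counted in this class, which 253 reactions make up, a barrier's move has a median size of 1.6 kcal/mol, a gap's move one of 0.3 kcal/mol, and eight of ten gaps move by no more than 0.7 kcal/mol; where the gap is called at B3LYP-D3(BJ)/def2-SVP, in 144 pairs, the order holds at B3LYP-D3(BJ)/def2-TZVP in 123, turns in none and is too close to call in 21; this pair is among those counted. Turning to a further pair of the class, take the gap at B3LYP-D3(BJ)/def2-SVP as the estimate of the gap at B3LYP-D3(BJ)/def2-TZVP, usually to within 0.7 kcal/mol; the barriers themselves move at least twice as far: 1.6 kcal/mol in the median against 0.3 kcal/mol; these numbers leave aside how near either level comes to the truth. Here the gap moves by 0.2 kcal/mol and so lies within the 0.7 kcal/mol that eight of ten keep; the order of the two holds, with the 3-furyl member the lower at B3LYP-D3(BJ)/def2-SVP as at B3LYP-D3(BJ)/def2-TZVP.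

How often such an estimate holds was counted on some computed cases of the class; for further cases it may hold less often.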